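Start with the drawing: `FC(F)(F)[C:7]1=[C:9](C(F)(F)F)[C@@:3]2(C3OCCO3)O[C@@H:4]1[CH:8]=[CH:1]2>>FC(F)(F)[c:7]1[c:9](C(F)(F)F)[c:3](C2OCCO2)o[cH:4]1.[CH:1]#[CH:8]`. Which groups sit at the reacting atoms? C3 and C4 are the bridgeheads, and the ring oxygen links them. C3 carries a dioxolane ring, and C4 carries a hydrogen. Next to C3 stands C9, next to C4 stands C7, and each of these two alkene carbons bears a trifluoromethyl group. C1 and C8 each carry one hydrogen. Compare the two sides and you see two bonds break, C3-C1 and C4-C8. C1 and C8 leave with their hydrogens, and the rest stays behind.

The step drawn here, read from left to right, is a retro-Diels-Alder loss of an alkyne from a 7-oxanorbornadiene to a furan.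

How high is the barrier to this step, and what do you mean when you say "the barrier"? Does the number stay put when you change the kind of energy? And from where do you count?

Let us fix the terms: what follows is electronic energy at ωB97M-V/def2-TZVP on geometries from B3LYP-D3(BJ)/def2-SVP in the gas phase wherever nothing else is named, with each barrier counted from the reactant at its lowest located minimum. For this step the calculation finds a barrier of 41.9 kcal/mol in electronic energy above the reactant at its lowest located minimum at ωB97M-V/def2-TZVP//B3LYP-D3(BJ)/def2-SVP in the gas phase.

Now bring in the vibrations. Zero-point energy is the vibrational energy that a molecule retains at absolute zero. Put it in, and the step has a barrier of 38.7 kcal/mol in electronic energy with zero-point energy above the reactant at its lowest located minimum at ωB97M-V/def2-TZVP//B3LYP-D3(BJ)/def2-SVP in the gas phase. What about enthalpy? Here you get a barrier of 39.3 kcal/mol in enthalpy above the reactant at its lowest located minimum at ωB97M-V/def2-TZVP//B3LYP-D3(BJ)/def2-SVP in the gas phase. And free energy? The step then stands at a barrier of 37.4 kcal/mol in free energy (harmonic, 1 atm) above the reactant at its lowest located minimum at ωB97M-V/def2-TZVP//B3LYP-D3(BJ)/def2-SVP in the gas phase. Change the treatment of the low modes and you arrive at a barrier of 37.9 kcal/mol in free energy (low modes after Grimme, 1 atm) above the reactant at its lowest located minimum at ωB97M-V/def2-TZVP//B3LYP-D3(BJ)/def2-SVP in the gas phase. Does the standard state matter? Switch it, and the harmonic treatment comes to a barrier of 37.4 kcal/mol in free energy (harmonic, 1 M) above the reactant at its lowest located minimum at ωB97M-V/def2-TZVP//B3LYP-D3(BJ)/def2-SVP in the gas phase. The other treatment of the low modes, at that same standard state, stands at a barrier of 37.9 kcal/mol in free energy (low modes after Grimme, 1 M) above the reactant at its lowest located minimum at ωB97M-V/def2-TZVP//B3LYP-D3(BJ)/def2-SVP in the gas phase.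

From where does the count begin? One molecule stands on the left of the drawing. The path itself has a starting point of its own, and from that one you get a barrier of 41.9 kcal/mol in electronic energy above the minimum at the reactant end of the path at ωB97M-V/def2-TZVP//B3LYP-D3(BJ)/def2-SVP in the gas phase.

Where does the step lead? The step ends with a 9.9 kcal/mol reaction energy in electronic energy between the minima at the two ends of the path at B3LYP-D3(BJ)/def2-SVP in the gas phase. It also carries a 13.0 kcal/mol reaction energy in electronic energy between the minima at the two ends of the path at ωB97M-V/def2-TZVP//B3LYP-D3(BJ)/def2-SVP in the gas phase.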